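Here is the step on the board today: `C[C:3]#[N+:7][O-:6].O=C1C=C(Cl)C(=O)[CH:5]=[CH:1]1>>C[C:3]1=[N:7][O:6][C@H:5]2C(=O)C(Cl)=CC(=O)[C@@H:1]12`. Which bonds have to be made? Two bonds form, C3-C1 and O6-C5. And which have to be broken? As drawn, none breaks outright. C3-N7 goes from a triple bond to a double bond, and C1-C5 drops to a single bond.

Now read the partners one at a time. On the left you have a nitrile oxide, a short chain of three atoms with a methyl group on C3. C3 is triple-bonded to N7, N7 carries a positive formal charge, and O6 carries a negative one. The two ends of that chain are C3 and O6, and those are the atoms that take up the bonds we just named.

On the right you have a benzoquinone with one chlorine: a six-membered ring with two carbonyl groups and two carbon-carbon double bonds. One double bond carries the chlorine. The other is C1-C5, and each of its carbons bears a hydrogen, so that is the one that reacts. Which end of the chain goes where? C3 goes to C1, and O6 goes to C5, the carbon whose carbonyl neighbour is joined to the chlorine-bearing carbon.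

What do you get? The product has a five-membered ring of C3, N7, O6, C5 and C1, fused to the six-membered ring along C1-C5. N7 and O6 carry no formal charge there, and the chlorine-bearing double bond stands untouched. At the saddle point, the reacting atoms form a ring of five atoms.

How high is that saddle point? Each number in a solvent rests on single points at the gas-phase geometries, in electronic energy at B3LYP-D3(BJ)/def2-SVP, and is set against the gas phase; the barrier is counted from the complex of the two partners; up to 0.5 kcal/mol counts as about the same. The calculation arrives at a barrier of 13.6 kcal/mol in the gas phase. Acetonitrile raises the barrier by 0.2 kcal/mol in the conductor-like model and raises it by 0.4 kcal/mol in SMD: both count as about the same as in the gas phase. Toluene raises the barrier by 0.1 kcal/mol in the conductor-like model and raises it by 0.7 kcal/mol in SMD: the first counts as about the same as in the gas phase. Acetonitrile and toluene leave the barrier about where the other does, 0.1 kcal/mol apart, both in the conductor-like model. Charges are IAO charges. The labelled atoms are C3, N7 and O6 of the nitrile oxide chain and C1 and C5 of the ring, where C3-C1 and O6-C5 form, C3-N7 goes from a triple to a double bond and C1-C5 drops to a single bond. The labelled atoms bear about as much charge, whatever its sign, at the transition state as at the reactant end of the path. Take 100 steps computed alike whose labelled atoms bear about as much charge, signs aside, at the transition state: acetonitrile in the conductor-like model lowers the barrier in 47 of them, leaves it about the same in 35 and raises it in 18; this step is among the 35 with about the same barrier; in SMD acetonitrile leaves this step's barrier about the same.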